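Start at the reactant end, with every bond still as drawn. The molecule is `C[Se@@](=O)CCCCl`, or with labels on the reacting atoms `C[Se@@:3](=[O:8])[CH2:2][CH2:5]CCl`. Selenium Se3 carries a methyl group, the oxygen O8 as a double bond, and the methylene carbon C2. C2 is joined to C5, and C5 bears the hydrogen H5 and the chloromethyl group. The products are `C[Se]O` and `C=CCCl`.

Reading the two sides against each other gives the list of changes. H5-O8 forms. H5-C5 breaks. C2-Se3 breaks. C5-C2 rises to a double bond, and Se3-O8 drops to a single bond. The hydrogen goes from carbon to oxygen, the selenium fragment leaves with it, and what remains of the carbon chain is the alkene.

That leaves a chemist with practical questions. How does the hydrogen transfer relate in time to the loss of selenium from carbon? Where on the path does the transition state lie? How high is the barrier?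

Two conventions are needed to follow the path. For the bonds, the bond orders are of Wiberg's kind, in the IAO basis and the charges are IAO charges. For the energies, unless something else is named, an energy here is an electronic energy at B3LYP-D3(BJ)/def2-SVP in the gas phase, and a barrier is counted from the minimum at the reactant end of the path.

The thing to look at near the start of the stretch is the gap between H5 and O8, set beside the two bonds that are to break. In the calculation, 1% into the stretch of the path in which the bonds change, the electronic energy at B3LYP-D3(BJ)/def2-SVP in the gas phase stands at 4.7 kcal/mol above the minimum at the reactant end of the path; H5-O8 is 2.01 Å long (bond order 0.05), H5-C5 is 1.11 Å long (0.87), C2-Se3 is 2.08 Å long (0.81).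

Next, look at the top of the profile. The hydrogen is the atom to watch there, with its distance to C5 on one side and to O8 on the other, and then the distance from C2 to Se3. As for the location, the transition state lies at 39% of the stretch of the path in which the bonds change. At that place, 39% into the stretch of the path in which the bonds change, the electronic energy at B3LYP-D3(BJ)/def2-SVP in the gas phase stands at 19.1 kcal/mol above the minimum at the reactant end of the path; H5-O8 is 1.26 Å long (bond order 0.43), H5-C5 is 1.35 Å long (0.45), C2-Se3 is 2.43 Å long (0.50).

How do the two halves of the hydrogen transfer stand against each other at that geometry? The computed bond orders say that H5-C5 and H5-O8 are about equally far along at the transition state.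

Now the question of sequence over the whole path. For the hydrogen, along the path H5-C5 and H5-O8 change together. For the new bond to oxygen and the bond to selenium, along the path H5-O8 and C2-Se3 change together. On the shape of the whole process, along the path the bonds change in one stage.

Last, the height of the climb, which is what decides whether such an elimination is worth planning around. The path itself yields a barrier of 19.1 kcal/mol in electronic energy above the minimum at the reactant end of the path at B3LYP-D3(BJ)/def2-SVP in the gas phase. A single-point energy on the same geometries yields a barrier of 25.6 kcal/mol in electronic energy above the minimum at the reactant end of the path at ωB97M-V/def2-TZVP//B3LYP-D3(BJ)/def2-SVP in the gas phase.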